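`C[C:2]([CH:7]=[CH2:1])=[CH2:8].O=C1OC[CH:9]=[CH:6]1`

Before any number is quoted, it has to be clear what is changing. Six atoms form the ring in which the bonds change: C1, C7, C2 and C8 of the diene `C=CC(=C)C`, and C9 and C6 of the lactone `O=C1C=CCO1`. Written with labels, the step is `C[C:2]([CH:7]=[CH2:1])=[CH2:8].O=C1OC[CH:9]=[CH:6]1>>C[C:2]1=[CH:7][CH2:1][C@H:9]2COC(=O)[C@H:6]2[CH2:8]1`. C1-C9 forms and C8-C6 forms. C7-C2 rises to a double bond, while C1-C7, C2-C8 and C9-C6 each drop to a single bond. The transition state is the exo one, and the product `CC1=CC[C@H]2COC(=O)[C@H]2C1` carries a new six-membered carbon ring joined to the lactone ring.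

How high is the barrier? That question is incomplete until one knows what kind of energy is meant, counted from where, and by which method. The convention comes first: barriers are counted from the separated molecules; unless something else is named they are given in electronic energy, in the gas phase, at ωB97M-V/def2-TZVP//B3LYP-D3(BJ)/def2-SVP. In that convention the saddle point stands for a 21.6 kcal/mol barrier in electronic energy above the separated molecules at ωB97M-V/def2-TZVP//B3LYP-D3(BJ)/def2-SVP in the gas phase.

What happens once the vibrations are counted? With the zero-point term the calculation has a 23.1 kcal/mol barrier in electronic energy with zero-point energy above the separated molecules at ωB97M-V/def2-TZVP//B3LYP-D3(BJ)/def2-SVP in the gas phase. The thermal step beyond that leads to a 22.6 kcal/mol barrier in enthalpy above the separated molecules at ωB97M-V/def2-TZVP//B3LYP-D3(BJ)/def2-SVP in the gas phase.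

The free energy of activation is the difference in free energy between the transition state and its reference state, and it is the quantity that enters the exponent of a rate expression. Here it comes out as a 35.2 kcal/mol barrier in free energy (harmonic, 1 atm) above the separated molecules at ωB97M-V/def2-TZVP//B3LYP-D3(BJ)/def2-SVP in the gas phase. How much depends on the handling of the softest vibrations? The alternative treatment yields a 36.1 kcal/mol barrier in free energy (low modes after Grimme, 1 atm) above the separated molecules at ωB97M-V/def2-TZVP//B3LYP-D3(BJ)/def2-SVP in the gas phase. And which standard state is meant? With the other choice one finds a 33.3 kcal/mol barrier in free energy (harmonic, 1 M) above the separated molecules at ωB97M-V/def2-TZVP//B3LYP-D3(BJ)/def2-SVP in the gas phase, and with both changes made, a 34.2 kcal/mol barrier in free energy (low modes after Grimme, 1 M) above the separated molecules at ωB97M-V/def2-TZVP//B3LYP-D3(BJ)/def2-SVP in the gas phase.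

Does the method matter on fixed geometries? Side by side, keeping the structures of the saddle point and of the minima on both sides as B3LYP-D3(BJ)/def2-SVP gave them, the barrier in electronic energy above the separated molecules in the gas phase is 15.0 kcal/mol at B3LYP-D3(BJ)/def2-SVP, 23.7 kcal/mol at B3LYP/6-31G(d), 20.9 kcal/mol at M06-2X/def2-TZVP, 16.0 kcal/mol at PBE0-D3(BJ)/def2-TZVP and 21.6 kcal/mol at ωB97M-V/def2-TZVP. Two of these shifts deserve naming: set against B3LYP-D3(BJ)/def2-SVP, B3LYP/6-31G(d)//B3LYP-D3(BJ)/def2-SVP raises the barrier, counted from the separated molecules, by 8.7 kcal/mol, both in electronic energy in the gas phase. Likewise, set against B3LYP-D3(BJ)/def2-SVP, M06-2X/def2-TZVP//B3LYP-D3(BJ)/def2-SVP raises the barrier, counted from the separated molecules, by 6.0 kcal/mol, both in electronic energy in the gas phase.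

What does a surrounding medium do? For acetonitrile, going from the gas phase to the SMD (solvation model based on density) continuum model of acetonitrile at B3LYP-D3(BJ)/def2-SVP, in electronic energy, moves the barrier, counted from the separated molecules, by 0.7 kcal/mol, which counts as about the same. For toluene, going from the gas phase to the SMD (solvation model based on density) continuum model of toluene at B3LYP-D3(BJ)/def2-SVP, in electronic energy, moves the barrier, counted from the separated molecules, by 0.6 kcal/mol, which counts as about the same.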